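The bonds stay the same on both sides of this step: every atom keeps its partners, and the start and the end are drawn alike. You asked how much energy the step takes in this molecule: `FC(c1c[c:7]([c:6](-[n:8]2[c:5]([NH2:1])c(c(SC)[n:2]2)C#N)[c:9](c1)[Cl:4])[Cl:3])(F)F`. The moving part is N8-C6, which joins a nitrogen of the five-membered ring to a carbon of the benzene ring. The motion is a turn around the bond linking two aromatic rings, through the flat form. The benzene ring carries a trifluoromethyl group opposite C6, and the five-membered ring carries a cyano group and a methylthio group on its far side. Next to the axis, N2 is bare, C5 bears an amino group, C9 bears a chlorine and C7 bears a chlorine. Both geometries and energies were produced by OrbMol v2, which is a neural network potential.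

With only the drawing to go on, the forecaster reasoned that the rings began almost square to each other, as weak conjugation across N8-C6 could not compete with the clash each chlorine suffered near a common plane. The forecaster allowed that H1 leaned toward a chlorine and that the unequal sides tipped the rings a little away from square. In the flat form, the main cost was taken to be Cl4 pressed against N1, with Cl3 facing the lone pair of N2 as a lesser but real one. The splayed substituents of the five-membered ring seemed to ease these contacts. The amino group could turn its hydrogens away, and N8-C6 could stretch while both rings bent. Those reliefs, with little conjugation to gain, left a barrier the forecaster still judged substantial, yet below the level of lasting atropisomers.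

Now follow the calculation, and keep your finger on N8-C6 as you read. The twist about N8-C6 is about 75° at the outset, 8° at the top and about 75° at the finish. For the twist at the start the forecast stood at 82°, about 7° too wide. At the top the torsion angle C5-N8-C6-C7 comes to -174°. N8-C6 passes from 1.41 Å through 1.43 Å at the top to 1.41 Å. Next, watch the edges of the rings as they pass. At the top C5 faces C9 and N2 faces C7. On the edge where C5 faces C9, the closest contact at the top is H1···Cl4 at 2.11 Å. Where N2 passes C7, the nearest approach is N2···Cl3 at 2.72 Å. The group joined through C5-N1 turns as well.

Now for the energies, which answer your question. The zero is the starting form, in gas-phase electronic energy, where nothing else is named. The path contains a climb of 28.7 kcal/mol in electronic energy to the saddle point and a barrier of 29.6 kcal/mol in free energy at 298 K, low modes treated after Grimme. The path began from one initial conformer. The forecast of 18.0 kcal/mol for the barrier in electronic energy lay 10.7 kcal/mol too low. The potential was built to copy ωB97M-V in def2-TZVPD. Last, compare the two ends of the path. End minus start comes to 0.1 kcal/mol in electronic energy, and the two count as level. In free energy at 298 K the end lies at -0.2 kcal/mol against the start. A turn in the opposite sense is equivalent in the drawing, as one ring is symmetric about the axis, and was not computed.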